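The forecaster's first thought on seeing these two molecules was that the two ends of the nitrogen chain should differ. Here is what you have on the board: `C/[N:7]=[N+:1](\C)[N-:5]C(=O)C(F)(F)F.CC[C:6]#[CH:3]>>CC[C:6]1=[CH:3][N:7](C)[N:1](C)[N:5]1C(=O)C(F)(F)F`. The step drawn here, read from left to right, is a 1,3-dipolar cycloaddition of an azimine to an alkyne. Partner A is `C/[N:7]=[N+:1](\C)[N-:5]C(=O)C(F)(F)F`, which bears N1, N5 and N7, and partner B is `[CH:3]#[C:6]CC`, which bears C3 and C6.

Read the labels with me. In partner A, N1 stands in the middle of the chain, with a positive formal charge and a methyl group. N7 on one side carries a methyl group and is double-bonded to N1. N5 on the other side has a negative formal charge and carries the trifluoroacetyl group. In partner B, a triple bond joins C3, the terminal carbon with its hydrogen, to C6, which carries the ethyl group. What does the drawing demand? N7 must bond to C3 and N5 must bond to C6, and the product is a five-membered ring of three nitrogens and two carbons. C3-C6 is a double bond in that ring, and N7-N1 drops to a single bond.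

So what did the forecaster make of this? The forecaster reasoned that N7 should be the stronger nucleophile of the two ends. It argued that the lone pair of N5 would be drawn into the neighbouring carbonyl, and that the trifluoromethyl group would strengthen that pull. The forecaster thought C3 would be easy to approach and C6 harder to approach with its ethyl group. The forecaster concluded that N7-C3 should run ahead of N5-C6. It expected N7-C3 to be clearly the shorter bond at the transition state, and it expected N5-C6 to stay long. How high should the climb be? The forecaster reasoned that an alkyne should react sluggishly and that the acyl group should dampen the dipole. It argued that bringing two molecules together should cost entropy, and it guessed a figure for the free-energy barrier. The forecaster judged that the transition state should be central, with a partly built ring.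

Now to the calculation, and start with the saddle point itself. The optimised structure has a single imaginary frequency of 362i cm-1, and the path runs in one stage.

Where must the new bonds end up? The path closes with N7-C3 measuring 1.40 Å at the product end of the path, and the saddle point has N7-C3 measuring 2.06 Å at the transition state. The forecast of 2.15 Å for N7-C3 is 0.09 Å longer than the calculated value and counts as a hit. Take the other new bond in the same way. The path closes with N5-C6 measuring 1.45 Å at the product end of the path, and the saddle point has N5-C6 measuring 2.27 Å at the transition state. The forecast of 2.45 Å for N5-C6 is 0.18 Å longer than the calculated value. And how is the motion across the saddle shared out? N7-C3 makes up 57% of the stretching of the two forming bonds in the imaginary mode, and N5-C6 makes up 43% of the stretching of the two forming bonds in the imaginary mode.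

Next, how far have the bonds come? The bond orders are of Wiberg's kind, in the IAO basis and the charges are IAO charges, at B3LYP-D3(BJ)/def2-SVP. The two new bonds stand at a bond order of 0.38 for N7-C3 at the transition state and a bond order of 0.26 for N5-C6. The bonds of the two partners stand at a bond order of 2.46 for C3-C6, a bond order of 1.34 for N7-N1 and a bond order of 1.22 for N1-N5. Put those against the end points of the path. N7-C3 has made 34% of its change in bond order, and N5-C6 has made 26% of its change in bond order. The two forming bonds have made 30% of their change in bond order on average. The blind forecast that the transition state would be central does not hold: the saddle point is early.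

What happens to the charges on the four atoms that meet? On the nitrogen that bonds to the terminal carbon you read a charge of -0.24 e on N7 at the reactant end of the path and then a charge of -0.18 e on N7 at the transition state. At the acylated nitrogen you read a charge of -0.33 e on N5 at the reactant end of the path and then a charge of -0.27 e on N5 at the transition state. The terminal carbon has a charge of -0.28 e on C3 at the reactant end of the path and then a charge of -0.23 e on C3 at the transition state. The carbon with the ethyl group has a charge of 0.00 e on C6 at the reactant end of the path and then a charge of 0.01 e on C6 at the transition state.

Now turn to energy. What follows is free energy (harmonic, 1 atm) at ωB97M-V/def2-TZVP on geometries from B3LYP-D3(BJ)/def2-SVP in the gas phase wherever nothing else is named, with each barrier counted from the separated molecules. Look at the frontier orbitals, beginning with the three-nitrogen partner: you have the HOMO of partner A at -7.0 eV at B3LYP-D3(BJ)/def2-SVP and the LUMO of partner A at -2.3 eV at B3LYP-D3(BJ)/def2-SVP. The alkyne brings the HOMO of partner B at -7.3 eV at B3LYP-D3(BJ)/def2-SVP and the LUMO of partner B at 1.0 eV at B3LYP-D3(BJ)/def2-SVP. Which pairing of orbitals has the narrower spacing? The gap from the HOMO of partner A to the LUMO of partner B at B3LYP-D3(BJ)/def2-SVP, 8.0 eV, is larger than the gap from the HOMO of partner B to the LUMO of partner A at B3LYP-D3(BJ)/def2-SVP, 5.0 eV.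

What does the whole step release? The calculation gives a -43.7 kcal/mol reaction energy in free energy (harmonic, 1 atm) between the separate, relaxed molecules of the two sides at ωB97M-V/def2-TZVP//B3LYP-D3(BJ)/def2-SVP in the gas phase. And how high is the climb on the way there? Reaching the saddle point takes a barrier of 26.5 kcal/mol in free energy (harmonic, 1 atm) above the separated molecules at ωB97M-V/def2-TZVP//B3LYP-D3(BJ)/def2-SVP in the gas phase. The blind forecast of 26.0 kcal/mol for the barrier in free energy (harmonic, 1 atm) above the separated molecules at ωB97M-V/def2-TZVP//B3LYP-D3(BJ)/def2-SVP in the gas phase lies 0.5 kcal/mol under the calculated value and counts as a hit.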